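`COC(=O)C[C:8]#[N+:6][S-:2].c1cc([CH:5]=[CH2:4])cs1`

Notes to self, a one-group comparison. Both reactions use the same vinyl partner, `[CH2:4]=[CH:5]c1ccsc1`, where C5 carries the thiophene ring and C4 is the methylene end. The other partner is a three-atom chain, C8 triple-bonded to N6 and N6 bonded to S2, and the chain differs only in the group on C8. One member has the (methoxycarbonyl)methyl group, `COC(=O)C[C:8]#[N+:6][S-:2]`, and the other has the propyl group, `CCC[C:8]#[N+:6][S-:2]`. Either way, the atom attached to C8 is a methylene carbon. The next atom out is a carbonyl carbon in one member and another methylene carbon in the other.

So the change sits directly on a reacting atom: C8 gains a bond, as C8-C5 forms. At the other end of the chain, S2-C4 forms. C5-C4 drops to a single bond, and C8-N6 is drawn triple in the reactant and double in the product. The products, `COC(=O)CC1=NSC[C@H]1c1ccsc1` and `CCCC1=NSC[C@@H]1c1ccsc1`, each contain a five-membered ring.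

Open questions: does the group on C8 touch the barrier, and in which direction? Does the bond at the changed atom come along differently from the bond at the sulfur end?

For the energies, barriers are counted from the separated molecules; unless something else is named they are given in electronic energy, in the gas phase, at ωB97M-V/def2-TZVP//B3LYP-D3(BJ)/def2-SVP. Between the two members, going from the (methoxycarbonyl)methyl member to the propyl member raises the barrier in electronic energy above the separated molecules at ωB97M-V/def2-TZVP//B3LYP-D3(BJ)/def2-SVP in the gas phase by 1.5 kcal/mol, from 4.4 kcal/mol to 5.9 kcal/mol.

Now the transition states, one member beside the other. For the bonds and charges, by bond order is meant the Wiberg bond order in the IAO basis, by charge the IAO charge, at B3LYP-D3(BJ)/def2-SVP. The bond to ask about is C8-C5, on the changed atom, and then S2-C4 at the sulfur end. How do these two compare within each member? S2-C4 and C8-C5 are about equally far along at the transition state of the (methoxycarbonyl)methyl member, and at the transition state of the propyl member, S2-C4 and C8-C5 are about equally far along.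

Where on the path does the saddle point sit? The transition state is early in both members.

And the progress of the bonds, the charges on the four ring-forming atoms and the evenness of the change? Across these, the two members are about the same in the mean share of their change in bond order that the two forming bonds have made, the charge on C8, the charge on S2, the charge on C5, the charge on C4 and the synchronicity, all at the transition state.

That leaves the end of the step, with the ring closed in both members. Comparing the two sides of each reaction, the reaction energy in electronic energy between the separate, relaxed molecules of the two sides at ωB97M-V/def2-TZVP//B3LYP-D3(BJ)/def2-SVP in the gas phase for the propyl member, -49.2 kcal/mol, is higher than that for the (methoxycarbonyl)methyl member, -53.8 kcal/mol.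

One more pair of numbers to set beside the first two barriers: the barrier in electronic energy above the separated molecules at B3LYP-D3(BJ)/def2-SVP in the gas phase for the propyl member, 1.1 kcal/mol, is higher than that for the (methoxycarbonyl)methyl member, -0.8 kcal/mol.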